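The diene `[CH2:8]=[C:5](C)[C:2](=[CH2:4])F` carries a fluorine on C2 and a methyl group on C5, its two internal carbons, while C4 and C8 are unsubstituted methylene ends. In the aldehyde `COCC[CH:1]=[O:9]`, C1 bears a hydrogen and a methoxyethyl chain and is double-bonded to O9. The step as drawn is `C[C:5](=[CH2:8])[C:2](F)=[CH2:4].COCC[CH:1]=[O:9]>>COCC[C@H:1]1[CH2:4][C:2](F)=[C:5](C)[CH2:8][O:9]1`.

The step drawn here, read from left to right, is a hetero-Diels-Alder reaction of a diene with a heterodienophile. C4-C1 forms and C8-O9 forms, and these two new bonds close a six-membered ring. C2-C5 rises to a double bond. C4-C2, C5-C8 and C1-O9 each drop to a single bond. The transition state is exo, and the reacting atoms form a ring of six atoms there.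

From the structures the forecaster reasoned that the fluorine and the methyl group should leave the diene neither strongly activated nor deactivated. It thought the aldehyde a poor partner for a neutral diene. The forecaster expected a barrier above that of an all-carbon cycloaddition with an activated alkene. For the energy of the whole step, the forecaster reasoned that trading two double bonds for two new single bonds should release heat. It judged the fluorinated alkene of the product to be a favorable arrangement. It expected less heat than from an all-carbon analogue because the carbonyl double bond should be strong.

One saddle point can be quoted as several numbers, so the convention comes next. The level is ωB97M-V/def2-TZVP//B3LYP-D3(BJ)/def2-SVP in the gas phase, the energies are given in electronic energy and a barrier is counted from the separated molecules, unless something else is named. On that footing the calculation finds a 26.8 kcal/mol barrier at ωB97M-V/def2-TZVP//B3LYP-D3(BJ)/def2-SVP in the gas phase, in electronic energy, above the separated molecules. The blind forecast of 27.0 kcal/mol for the barrier in electronic energy above the separated molecules at ωB97M-V/def2-TZVP//B3LYP-D3(BJ)/def2-SVP in the gas phase turned out 0.2 kcal/mol too high, which counts as a hit.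

The second starting point is the complex that the two molecules form, and over it stands a 27.9 kcal/mol barrier at ωB97M-V/def2-TZVP//B3LYP-D3(BJ)/def2-SVP in the gas phase, in electronic energy, above the complex of the two partners. Counted from the complex of the two partners the barrier in electronic energy at B3LYP-D3(BJ)/def2-SVP in the gas phase is 3.0 kcal/mol higher than counted from the separated molecules. The depth of the complex is no sharp number here: in a double-zeta basis close partners borrow each other's basis functions, and that lowers both the complex and the transition state by a few kcal/mol against the separated molecules.

The level of theory is the next thing to vary, with the geometries left as they are. Side by side, the barrier in electronic energy above the separated molecules in the gas phase, always with the saddle point and the minima on both sides as optimised at B3LYP-D3(BJ)/def2-SVP, comes to 21.5 kcal/mol at B3LYP-D3(BJ)/def2-SVP, 20.6 kcal/mol at B3LYP-D3(BJ)/6-31G(d), 24.1 kcal/mol at M06-2X/6-31G(d), 27.4 kcal/mol at M06-2X/def2-TZVP and 26.8 kcal/mol at ωB97M-V/def2-TZVP. Against the geometry's own level, in electronic energy in the gas phase, the change from B3LYP-D3(BJ)/def2-SVP to B3LYP-D3(BJ)/6-31G(d)//B3LYP-D3(BJ)/def2-SVP moves the barrier, counted from the separated molecules, by 0.9 kcal/mol: the two values count as about the same. The next comparison runs the same way: in electronic energy in the gas phase, the change from B3LYP-D3(BJ)/def2-SVP to M06-2X/6-31G(d)//B3LYP-D3(BJ)/def2-SVP raises the barrier, counted from the separated molecules, by 2.6 kcal/mol. In electronic energy in the gas phase, the change from B3LYP-D3(BJ)/def2-SVP to M06-2X/def2-TZVP//B3LYP-D3(BJ)/def2-SVP raises the barrier, counted from the separated molecules, by 5.9 kcal/mol.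

Solvent comes last. At B3LYP-D3(BJ)/def2-SVP, in electronic energy, a conductor-like polarizable continuum model of acetonitrile in place of the gas phase moves the barrier, counted from the separated molecules, by 0.8 kcal/mol: the two values count as about the same. At B3LYP-D3(BJ)/def2-SVP, in electronic energy, the SMD (solvation model based on density) continuum model of acetonitrile in place of the gas phase moves the barrier, counted from the separated molecules, by 0.4 kcal/mol: the two values count as about the same. At B3LYP-D3(BJ)/def2-SVP, in electronic energy, a conductor-like polarizable continuum model of toluene in place of the gas phase moves the barrier, counted from the separated molecules, by 0.5 kcal/mol: the two values count as about the same. At B3LYP-D3(BJ)/def2-SVP, in electronic energy, the SMD (solvation model based on density) continuum model of toluene in place of the gas phase moves the barrier, counted from the separated molecules, by 0.4 kcal/mol: the two values count as about the same.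

The step leads to the dihydropyran ring of `COCC[C@H]1CC(F)=C(C)CO1`. The path ends with a reaction energy of -27.8 kcal/mol at ωB97M-V/def2-TZVP//B3LYP-D3(BJ)/def2-SVP in the gas phase, in electronic energy, between the minima at the two ends of the path. The same path also carries a reaction energy of -26.0 kcal/mol at B3LYP-D3(BJ)/def2-SVP in the gas phase, in electronic energy, between the minima at the two ends of the path. The two sides show a reaction energy of -28.9 kcal/mol at ωB97M-V/def2-TZVP//B3LYP-D3(BJ)/def2-SVP in the gas phase, in electronic energy, between the separate, relaxed molecules of the two sides. The blind forecast of -24.0 kcal/mol for the reaction energy in electronic energy between the separate, relaxed molecules of the two sides at ωB97M-V/def2-TZVP//B3LYP-D3(BJ)/def2-SVP in the gas phase turned out 4.9 kcal/mol too high.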